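`CC(C)(C)[N+:4](=[CH2:1])[O-:2].FC(F)(F)[C:8]#[CH:5]>>CC(C)(C)[N:4]1[CH2:1][C:8](C(F)(F)F)=[CH:5][O:2]1`

`CC(C)(C)[N+:4](=[CH2:1])[O-:2].C[C:8]#[CH:5]>>CC(C)(C)[N:4]1[CH2:1][C:8](C)=[CH:5][O:2]1`

Each of the two reactions drawn here, read from left to right, is a 1,3-dipolar cycloaddition of a nitrone to an alkyne.

The single change sits on the alkyne: the trifluoromethyl member has a trifluoromethyl group on C8, and the methyl member has a methyl group there. The other partner is one molecule in both reactions, a nitrone. Its C1 is a methylene end double-bonded to N4, N4 bears a tert-butyl group and a formal positive charge, and O2 is singly bonded to N4 and bears a formal negative charge. Each alkyne is terminal, with a triple bond C8-C5 and a hydrogen on C5. In both members two bonds form, C1-C8 and O2-C5. C1-N4 drops to a single bond, and C8-C5, triple in the alkyne, is double in the product. Every atom of the two starting molecules stays in the product. The changed group stands directly on a reacting atom: C8 is the alkyne carbon that takes the new bond to C1. Each product is a neutral five-membered ring running N4, C1, C8, C5, O2, with the tert-butyl group on N4 and the varied group on C8.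

The zero of both barriers is the separated molecules; both levels use one set of geometries, optimised at B3LYP-D3(BJ)/def2-SVP; all barriers here are electronic energies in the gas phase; which barrier is the lower is said only for gaps over 1.0 kcal/mol.

At M06-2X/def2-TZVP the barrier is 6.7 kcal/mol for the trifluoromethyl member and 17.3 kcal/mol for the methyl member; the trifluoromethyl member's is the lower by 10.6 kcal/mol.

At ωB97M-V/def2-TZVP the calculation gives 5.9 kcal/mol for the trifluoromethyl member and 16.2 kcal/mol for the methyl member; the gap is 10.3 kcal/mol, and the lower barrier is the trifluoromethyl member's.

Going from M06-2X/def2-TZVP to ωB97M-V/def2-TZVP, the barrier of the trifluoromethyl member moves by -0.8 kcal/mol, that of the methyl member by -1.1 kcal/mol; the methyl member's barrier less the trifluoromethyl member's makes a gap of +10.6 kcal/mol before the change and of +10.3 kcal/mol after, a move of 0.3 kcal/mol.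

Over 292 counted pairs, made of 296 reactions of this class, a single barrier moves by a median of 1.2 kcal/mol, the gap of a pair by a median of 0.2 kcal/mol, signs left aside; eight of ten gaps stay within 0.3 kcal/mol; among the 196 pairs with a called gap at M06-2X/def2-TZVP the order is the same at ωB97M-V/def2-TZVP for 182, the other way round for none and too close to call for 14; this pair is one of those counted.

For a further pair of this class, what the gap is at M06-2X/def2-TZVP serves as the estimate at ωB97M-V/def2-TZVP, and eight of ten stay within 0.3 kcal/mol of that; a barrier by itself moves by 1.2 kcal/mol in the median, at least twice as far as a gap (0.2 kcal/mol); how true either level is lies outside these numbers.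

This pair's gap moves by 0.3 kcal/mol, within the allowance of 0.3 kcal/mol; the order of the two holds, with the trifluoromethyl member the lower at M06-2X/def2-TZVP as at ωB97M-V/def2-TZVP.

How often such an estimate holds was counted on some computed cases of the class; for further cases it may hold less often.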